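Bonds to make and break in `CC(C)Oc1cnc[c:1]([N:4]=[N+:8]=[N-:9])[n:5]1>>CC(C)Oc1cnc[c:1]2[n:4][n:8][n:9][n:5]12`: N5-N9 has to form, and as drawn nothing breaks. N5 is a ring nitrogen bonded to C1. C1 carries the azide chain N4, N8, N9, and the carbon on the other side of N5 holds the isopropoxy group. So the end of the chain, N9, has to reach the ring nitrogen next door. In the drawn product, C1-N4 gains double-bond character. N8-N9, drawn double in the azide, ends up inside the new ring. The reactant has a formal plus on N8 and a formal minus on N9, and the product is drawn with no formal charges. The six-membered ring with its two nitrogens stays, and a new five-membered ring is fused onto it.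

As drawn, from left to right, this step is an azide-tetrazole ring closure.

Open questions for later me: what does it cost to bring N9 onto N5, what is the energy of the product against the azide, and how far do those numbers differ from level to level? The saddle point and the minima on both sides were optimised at B3LYP-D3(BJ)/def2-SVP. Every other level below is a single point on those structures.

Here the level is B3LYP-D3(BJ)/def2-SVP in the gas phase, energies are told in electronic energy and a barrier is measured from the reactant at its lowest located minimum, save where something else is named. Closing N5-N9 means passing a 24.2 kcal/mol barrier at B3LYP-D3(BJ)/def2-SVP in the gas phase, in electronic energy, above the reactant at its lowest located minimum. For the whole step the calculation has a reaction energy of 10.5 kcal/mol at B3LYP-D3(BJ)/def2-SVP in the gas phase, in electronic energy, between the reactant and the product, each at its lowest located minimum.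

Now the same structures with another basis set. What comes out at B3LYP-D3(BJ)/6-31G(d)? On the same geometries the calculation gives a 20.8 kcal/mol barrier at B3LYP-D3(BJ)/6-31G(d)//B3LYP-D3(BJ)/def2-SVP in the gas phase, in electronic energy, above the reactant at its lowest located minimum. The step itself comes with a reaction energy of 6.7 kcal/mol at B3LYP-D3(BJ)/6-31G(d)//B3LYP-D3(BJ)/def2-SVP in the gas phase, in electronic energy, between the reactant and the product, each at its lowest located minimum. From B3LYP-D3(BJ)/def2-SVP to B3LYP-D3(BJ)/6-31G(d)//B3LYP-D3(BJ)/def2-SVP the barrier, counted from the reactant at its lowest located minimum, falls by 3.4 kcal/mol; both barriers are in electronic energy in the gas phase.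

Next basis set, structures untouched: what stands at B3LYP-D3(BJ)/def2-TZVP? The saddle point here lies at a 23.8 kcal/mol barrier at B3LYP-D3(BJ)/def2-TZVP//B3LYP-D3(BJ)/def2-SVP in the gas phase, in electronic energy, above the reactant at its lowest located minimum. For the step as a whole there is a reaction energy of 10.2 kcal/mol at B3LYP-D3(BJ)/def2-TZVP//B3LYP-D3(BJ)/def2-SVP in the gas phase, in electronic energy, between the reactant and the product, each at its lowest located minimum. From B3LYP-D3(BJ)/def2-SVP to B3LYP-D3(BJ)/def2-TZVP//B3LYP-D3(BJ)/def2-SVP the barrier, counted from the reactant at its lowest located minimum, moves by 0.4 kcal/mol: the two values count as about the same; both barriers are in electronic energy in the gas phase.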